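How high is the barrier of the step `c1c(Cl)c(C[N:9](C)Cc2nnc(-c3ccco3)o2)ccc1.[CH3:7][Br:8]>>c1c(c(ccc1)C[N+:9](C)(Cc1oc(nn1)-c1ccco1)[CH3:7])Cl.[Br-:8]`, given that one saddle point can be quoted as several correct numbers? N9 bears a methyl group and two methylene groups. One methylene is bonded to a five-membered ring with two nitrogens and one oxygen, and that ring carries a furan ring. The other methylene is bonded to a benzene ring that has a chlorine on the neighbouring ring carbon. C7 is the carbon of the bromomethane, with three hydrogens and Br8 on it. In the product N9 bears four carbon groups and a positive formal charge, and Br8 is a bromide ion. N9-C7 forms and C7-Br8 breaks. Two neutral reactants give two ions.

In kind, the step is a halide displacement at carbon by a tertiary amine.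

How high does the saddle point stand in the bare energy, what happens to that figure in another kind of energy, and what changes with the zero of the count? For the first of these questions, barriers count from the separate molecules, as gas-phase electronic energy, unless said otherwise. Both geometries and energies were computed with a neural network potential named OrbMol v2. This step has a 23.9 kcal/mol barrier above the separate molecules, in electronic energy. The path started from a single initial conformer.

The next kind of energy carries a special treatment of soft vibrations. The treatment of low modes after Grimme gives each vibration an entropy between that of a harmonic oscillator and that of a free rotor, the softer the vibration the closer to the rotor, while zero-point energy and enthalpy stay harmonic. The barrier counted from the separated molecules goes up by 14.2 kcal/mol as free energy (298 K and 1 atm, low modes treated after Grimme) takes the place of electronic energy. The figure for this saddle point is then a 38.1 kcal/mol barrier above the separated molecules, in free energy.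

From where is the barrier counted? The substrate and the bromomethane also form a bound pair, and that minimum offers a second zero. The same saddle point carries a 29.9 kcal/mol barrier above the two partners' complex, in electronic energy. Counting from the partners' complex instead of the isolated molecules adds 6.0 kcal/mol to the electronic barrier. The free-energy counterpart is a 32.2 kcal/mol barrier above the two partners' complex, in free energy. The potential approximates ωB97M-V with def2-TZVPD.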